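How high is the barrier for this turn? I start from the drawing.

`Clc1cc(cc[c:4]1[NH:1][C:6]([c:5]1sccc1)=[O:3])NC(c1ccccn1)=O`

I see an amide at the centre. C6 carries O3, N1 and, through C5, the thiophene ring. N1 carries H1 and, through C4, a benzene ring. That ring holds a chlorine beside C4. Opposite C4 sits an amide nitrogen that leads through a carbonyl to a pyridine ring. The moving part is C6-N1. What happens here is a turn around the carbon-nitrogen bond in an N-aryl amide. I track which atom faces O3. At the start H1 stands on the side of O3, and at the end C4 does. For the numbers I lean on one source. Both geometries and energies were produced by OrbMol v2, a neural network potential.

The forecaster saw the kind of step, the drawing and a short note on the start, and no number. It took the start for the less favoured amide form, with the ring carbon C4 opposite O3 and on the thienyl side, and it judged the motion downhill toward the usual arrangement. It reasoned that the chlorinated ring and the thiophene crowded each other at the start, forcing the ring out of the amide plane and costing it conjugation with N1. At the end it pictured the ring lying almost flat, with H1 in weak contact with the ortho chlorine and O3 near the ring hydrogen on the other ortho position, and it added these contacts and the relieved crowding to the intrinsic preference of such amides. For the barrier it reasoned that rotation broke the donation from the N1 lone pair into the carbonyl, a donation already weakened by sharing with the aryl ring and by the thiophene on C6. It set the climb from the stable side first and took away the height of the start above the end, with the strain of the start partly released on the way. At the transition state it pictured C6-N1 losing its partial double character and stretching, with N1 pyramidalised.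

Now the calculation. The zero is the first minimum, in gas-phase electronic energy, unless said otherwise. I find a saddle point 9.0 kcal/mol above the start in electronic energy. One starting conformer stands behind the barrier. I also get 9.1 kcal/mol as the free energy of activation at 298 K and one atmosphere (low modes after Grimme). The forecast of 13.5 kcal/mol for the barrier in electronic energy proved 4.5 kcal/mol too high.

Then the two ends. The step ends 4.1 kcal/mol below its start in electronic energy. For the end minus the start in electronic energy the forecast stood at -6.0 kcal/mol, 1.9 kcal/mol too low. In free energy at 298 K the end lies at -3.8 kcal/mol against the start. I also note a return barrier of 13.1 kcal/mol in electronic energy.

Next I follow the axis. C6-N1 is 1.37 Å at the start, 1.45 Å in the transition state and 1.37 Å at the end. For the axis at the transition state the guess stood at 1.43 Å, 0.02 Å too short. Then the carbonyl side. C6-O3 comes to 1.20 Å at the saddle, against 1.22 Å at the start and 1.22 Å at the end. C6-C5 stands at 1.46 Å at the saddle point, against 1.49 Å at the start and 1.49 Å at the end. Then the shape at nitrogen. The total of the bond angles around N1 moves from 359° through about 340° at the saddle to 360°. Then the torsions. The torsion O3-C6-N1-H1 reads 67° in the transition state, against about 10° at the start and about 175° at the end. The torsion O3-C6-N1-C4 runs from about -160° through -63° at the saddle to about 0°. At the saddle point H1 and C4 straddle the carbonyl plane and lean toward O3. The group joined through C4-N1 turns as well.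

I note where the numbers come from. OrbMol v2 approximates ωB97M-V in def2-TZVPD. One last line for my notes. Only one of the two paths over the top was followed.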